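In `C[C:8](C)([S@+:3](c1ccncc1)[CH2-:4])[CH3:1]`, S3 bears a positive charge and three carbon groups. One is the methylene carbon C4, which bears the negative charge. One is C8, which carries three methyl groups, C1 among them. The third is a six-membered ring with one nitrogen, bonded to S3 through the ring carbon opposite that nitrogen. H1 is one of the three hydrogens on C1. The step as drawn is `C[C:8](C)([S@+:3](c1ccncc1)[CH2-:4])[CH3:1]>>c1cc([S:3][CH3:4])ccn1.C[C:8](C)=[CH2:1]`.

The step drawn here, read from left to right, is an alpha',beta elimination of a free sulfonium ylide over five centres, the ylide carbon taking the beta hydrogen, giving an alkene and a sulfide.

Which bonds change between these atoms? H1 passes from C1 to C4: the bond H1-C1 breaks and the bond H1-C4 forms. The bond C8-S3 breaks in the same step. C1-C8 rises to a double bond.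

What do the two products look like? In `c1cc([S:3][CH3:4])ccn1`, C4 is a methyl carbon carrying the former H1, and S3 is bonded to C4 and to the ring, with no formal charge on either atom. In `C[C:8](C)=[CH2:1]`, C8 is doubly bonded to C1, now a methylene end, and also carries two methyl groups.

All barriers rest on electronic energies from B3LYP-D3(BJ)/def2-SVP; every structure stays as optimised in the gas phase; a solvent model changes the energy alone; the zero of every barrier is the reactant at its lowest located minimum.

This step's barrier is 8.8 kcal/mol in the gas phase and 9.8 kcal/mol in a conductor-like polarizable continuum model of acetonitrile: the change of medium shifts the barrier by +1.0 kcal/mol.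

Looking at all 62 counted steps of this class, this change of medium moves the barrier by +1.2 kcal/mol in the median; +0.3 kcal/mol to +2.2 kcal/mol covers eight of ten steps; this step, itself counted, lies within that span.

With a further step of the class in view, the class's rule gives that step's barrier in the conductor-like model of acetonitrile as the one in the gas phase plus 1.2 kcal/mol; the margin that goes with the estimate is 1.0 kcal/mol, the span's greatest distance from the median; such a margin leaves the continuum model's own error aside; more than half of the median shift is margin here (1.0 kcal/mol of 1.2 kcal/mol): the direction carries to a further step, the size much less so.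

On the present step 8.8 kcal/mol plus 1.2 kcal/mol comes out at 10.0 kcal/mol, beside 9.8 kcal/mol computed in the conductor-like model of acetonitrile, a distance of 0.2 kcal/mol, inside the margin; without the 1.2 kcal/mol of the rule the gap is 1.0 kcal/mol. This step's gas-phase barrier is better taken from ωB97M-V/def2-TZVP, which on the same geometries gives 19.6 kcal/mol.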